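Five reacting atoms form the ring at the transition state of this step: `C/[N:5]=[N+:4](\C)[N-:3]C(=O)C(F)(F)F.c1coc([C:2]#[CH:6])n1>>C[N:5]1[N:4](C)[N:3](C(=O)C(F)(F)F)[C:2](c2ncco2)=[CH:6]1`. N3, N4 and N5 are the three nitrogens of one molecule, and C2 and C6 are the alkyne carbons of the other. N3 carries the trifluoroacetyl group, N4 and N5 each carry a methyl group, C2 carries the five-membered heteroaryl ring, and C6 carries a hydrogen.

As drawn, from left to right, this step is a 1,3-dipolar cycloaddition of an azimine to an alkyne.

Two new bonds close the product ring: N5-C6 and N3-C2. In the same step, N5-N4 drops to a single bond, and C6-C2 is drawn as a triple bond in the alkyne and as a double bond in the product.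

How high is the barrier of this step, and which number deserves that name? Unless something else is named, an energy here is an electronic energy at ωB97M-V/def2-TZVP on geometries from B3LYP-D3(BJ)/def2-SVP in the gas phase, and a barrier is counted from the separated molecules. On that footing, the step has a 12.1 kcal/mol barrier in electronic energy above the separated molecules at ωB97M-V/def2-TZVP//B3LYP-D3(BJ)/def2-SVP in the gas phase.

What happens once the vibrations enter the count? With zero-point energy, the step has a 12.7 kcal/mol barrier in electronic energy with zero-point energy above the separated molecules at ωB97M-V/def2-TZVP//B3LYP-D3(BJ)/def2-SVP in the gas phase. Enthalpy comes next, with a 12.4 kcal/mol barrier in enthalpy above the separated molecules at ωB97M-V/def2-TZVP//B3LYP-D3(BJ)/def2-SVP in the gas phase.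

What does the free energy say? Its value for activation is the difference between the transition state and the starting point, and it is the quantity that enters the rate of the step. The harmonic treatment gives a 25.8 kcal/mol barrier in free energy (harmonic, 1 atm) above the separated molecules at ωB97M-V/def2-TZVP//B3LYP-D3(BJ)/def2-SVP in the gas phase. The treatment of the low modes after Grimme gives a 26.8 kcal/mol barrier in free energy (low modes after Grimme, 1 atm) above the separated molecules at ωB97M-V/def2-TZVP//B3LYP-D3(BJ)/def2-SVP in the gas phase.

And the standard state? The harmonic treatment now gives a 23.9 kcal/mol barrier in free energy (harmonic, 1 M) above the separated molecules at ωB97M-V/def2-TZVP//B3LYP-D3(BJ)/def2-SVP in the gas phase. With the low modes after Grimme, the step has a 24.9 kcal/mol barrier in free energy (low modes after Grimme, 1 M) above the separated molecules at ωB97M-V/def2-TZVP//B3LYP-D3(BJ)/def2-SVP in the gas phase.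

From where is the climb counted? Up to here, each barrier has started at the separated molecules. Counted from the complex that the two partners form, the step has a 19.7 kcal/mol barrier in electronic energy above the complex of the two partners at ωB97M-V/def2-TZVP//B3LYP-D3(BJ)/def2-SVP in the gas phase. The free energy from the same complex comes to a 21.1 kcal/mol barrier in free energy (harmonic, 1 M) above the complex of the two partners at ωB97M-V/def2-TZVP//B3LYP-D3(BJ)/def2-SVP in the gas phase. Counted from the complex of the two partners the barrier in electronic energy at B3LYP-D3(BJ)/def2-SVP in the gas phase is 10.4 kcal/mol higher than counted from the separated molecules. Keep basis-set superposition in mind: with a double-zeta basis, partners that sit close use each other's basis functions, so the complex and the saddle point both come out a few kcal/mol too low relative to the separated molecules.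

Where does the step lead? The path ends with a reaction energy of -50.9 kcal/mol in electronic energy between the minima at the two ends of the path at ωB97M-V/def2-TZVP//B3LYP-D3(BJ)/def2-SVP in the gas phase. The geometry method gives a reaction energy of -51.5 kcal/mol in electronic energy between the minima at the two ends of the path at B3LYP-D3(BJ)/def2-SVP in the gas phase.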